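Which bonds have to be made, and which broken, between the labelled atoms of this reaction: `O=[C:6]=[CH:2]Cl.C1CC1[CH:3]=[O:9]>>O=[C:6]1[C@@H:2](Cl)[C@H:3](C2CC2)[O:9]1`? As drawn, from left to right, this step is a [2+2] cycloaddition of a ketene with a carbonyl compound to a beta-lactone.

Take the two molecules in turn. On the left you have `O=[C:6]=[CH:2]Cl`, a ketene. C6 is its central carbon, doubly bonded to an unlabelled oxygen on one side and to C2 on the other. And what does C2 carry? One chlorine and one hydrogen. The second molecule, `C1CC1[CH:3]=[O:9]`, is an aldehyde. Its carbonyl carbon C3 is doubly bonded to O9 and bears one hydrogen and a cyclopropyl group. You will find that three-membered ring drawn intact on both sides of the arrow.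

Now go through the changes. You need two new bonds. C2-C3 forms between the chlorine-bearing carbon of the ketene and the aldehyde carbon. C6-O9 forms between the central carbon of the ketene and the aldehyde oxygen. Does any bond break outright? Look at the drawing: none does. Two double bonds give way instead: C2-C6 drops to a single bond, and C3-O9 drops to a single bond. The double bond from C6 to its unlabelled oxygen stays as it is.

So what is new in the product, `O=[C:6]1[C@@H:2](Cl)[C@H:3](C2CC2)[O:9]1`? You now have a four-membered ring, running C6, C2, C3, O9 and back to C6. C6 is a ring carbonyl carbon, C2 bears the chlorine and C3 the cyclopropyl group, each with its hydrogen, and both are drawn as stereocentres.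

Electronic energies in the gas phase, barriers from the separated molecules; both levels on geometries from B3LYP-D3(BJ)/def2-SVP. -0.5 kcal/mol: by so much this step's barrier moves from M06-2X/def2-TZVP, 16.4 kcal/mol, to ωB97M-V/def2-TZVP, 15.9 kcal/mol. For that change the class's median is -0.9 kcal/mol over 357 steps computed alike; eight of ten lie between -1.3 kcal/mol and 0.0 kcal/mol; this step lies inside that span. What to allow for on a next step of this class computed alike: 0.9 kcal/mol around the barrier at M06-2X/def2-TZVP with the class's median added, as in eight of ten or more of these steps. Tried on this step: 15.5 kcal/mol expected, 15.9 kcal/mol found at ωB97M-V/def2-TZVP: off by 0.4 kcal/mol, inside the allowance.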